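I begin with what sits on the reacting atoms. One reactant is `N[C:4](N)=[NH:9]`. Its carbon C4 carries two amino groups and is doubly bonded to N9, which bears one hydrogen. The other reactant is `C[CH2:6][C:8]#N`. Its methylene carbon C6 has a methyl group on one side and the cyano carbon C8 on the other. The product is `C[CH2:6][C:4](N)(N)[NH:9][C:8]#N`, one molecule.

I list the changes. C6-C4 forms. C8-N9 forms. C6-C8 breaks. C4-N9 drops to a single bond. Four atoms, C4, N9, C8 and C6, make a four-membered ring at the saddle point. I read it as the ethyl group and the cyano group adding to the two ends of the carbon-nitrogen double bond.

What would one expect from the drawings alone? The forecaster reasoned that N9 is the most nucleophilic site present and would reach for C8. The forecaster thought that this contact should loosen C6-C8 and build carbanion character on C6. The forecaster judged C4 to be a weak electrophile, so the new carbon-carbon bond was expected to stay behind the breaking one. For C6-C8 it expected a clear stretch, and for C6-C4 it expected a contact somewhat longer than that. On the height, the forecaster argued that a four-membered ring and a strong carbon-carbon bond to stretch should make the barrier very large. The forecaster also thought that making C4 tetrahedral would cost the guanidine its delocalisation, which should push the barrier up further.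

Now the saddle point itself. The geometry has C6-C4 at 2.44 Å and C8-N9 at 1.39 Å and C6-C8 at 2.03 Å at the transition state. On the breaking bond: the forecast of 2.05 Å for C6-C8 came out 0.02 Å too long, which counts as a hit. On the new carbon-carbon contact: the forecast of 2.25 Å for C6-C4 came out 0.19 Å too short.

Lengths alone do not tell me how far each bond has changed. I need bond orders, and a convention for them: bond orders are Wiberg bond orders in the IAO basis and charges are IAO charges, at B3LYP-D3(BJ)/def2-SVP on the data set's geometries. On the three bonds in turn: C6-C4 stands at 21% of its change in bond order at the transition state, C8-N9 stands at 87% of its change in bond order, and C6-C8 stands at 60% of its change in bond order. On the two carbon-carbon bonds: the blind forecast that C6-C8 would be further along than C6-C4 at the transition state holds: at the transition state, C6-C4 is less advanced than C6-C8. The nitrogen end of the ring I take next: the bond order of C6-C4 at the transition state, 0.20, is smaller than that of C8-N9, 1.01. The old double bond shows a bond order of 1.08 for C4-N9 at the transition state.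

Where does the charge sit? On the ethyl carbon and its target the calculation gives -0.42 e on C6 and 0.41 e on C4.

How does the saddle point sit between the two sides? I average: the three forming and breaking bonds have made 56% of their change in bond order on average, and the transition state is central. For the evenness of the changes the calculation gives a synchronicity of 0.69 at the transition state.

Only now the energies. The convention: what follows is electronic energy at B3LYP-D3/TZVP in the gas phase wherever nothing else is named, with each barrier counted from the separate reactants, each as the data set optimised it on its own. Bond orders and charges are ours, at B3LYP-D3(BJ)/def2-SVP on the geometries of the RGD1 data set; the energies are that set's own, at B3LYP-D3/TZVP; the set assigned the saddle point to this reaction with a trained classifier, and it reports no path followed from it at a DFT level. For the climb the calculation gives a barrier in electronic energy at B3LYP-D3/TZVP in the gas phase (above the separate reactants, each as the data set optimised it on its own) that comes to 83.0 kcal/mol. On that number: the blind forecast of 72.0 kcal/mol for the barrier in electronic energy at B3LYP-D3/TZVP in the gas phase (above the separate reactants, each as the data set optimised it on its own) came out 11.0 kcal/mol too low. Comparing the two sides, the calculation gives a 4.0 kcal/mol reaction energy in electronic energy at B3LYP-D3/TZVP in the gas phase (between the molecules of the two sides, each as the data set optimised it on its own). For the way back it gives a 79.1 kcal/mol reverse barrier in electronic energy at B3LYP-D3/TZVP in the gas phase (above the product as the data set optimised it on its own).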